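`[CH2:2]=[N+:4]=[N-:8].COC[C:9]#[CH:5]>>COC[C:9]1=[CH:5][CH2:2][N:4]=[N:8]1`

`[CH2:2]=[N+:4]=[N-:8].CC(C)[C:9]#[CH:5]>>CC(C)[C:9]1=[CH:5][CH2:2][N:4]=[N:8]1`

The pair shown is made of two reactions of a single class: each time, from left to right as drawn, a 1,3-dipolar cycloaddition of a diazo compound to an alkyne.

Both the methoxymethyl member and the isopropyl member start from the same diazo compound, with C2 bonded to N4 and N4 bonded to N8, and in both its partner on the left-hand side is an alkyne with the triple bond C5-C9. The right-hand side of each holds one molecule, a five-membered ring of C2, N4, N8, C9 and C5. Two bonds are new there: C2-C5 forms and N8-C9 forms. C2-N4 drops to a single bond, C5-C9 drops to a double bond, and the formal charges on N4 and N8 are gone. The one group that is changed is the substituent on C9: a methoxymethyl group in the methoxymethyl member, an isopropyl group in the isopropyl member. On both sides of each reaction it is bonded directly to C9, itself an atom whose bonds change.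

What is compared throughout is the electronic reaction energy in the gas phase; at neither level is a structure relaxed again: reactants and products stand as optimised at B3LYP-D3(BJ)/def2-SVP; a difference of 1.0 kcal/mol or less is too close to call; above that, the lower reaction energy is the more negative or less positive one; for both members the reaction energy is taken between the separate, relaxed molecules of the two sides, right-hand side less left-hand side.

The reaction energies at B3LYP-D3(BJ)/def2-SVP are -56.9 kcal/mol (the methoxymethyl member) and -56.1 kcal/mol (the isopropyl member); the two differ by 0.8 kcal/mol: too close to call.

The methoxymethyl member's reaction energy at B3LYP-D3(BJ)/def2-TZVP amounts to -52.0 kcal/mol, the isopropyl member's to -50.9 kcal/mol; the difference comes to 1.1 kcal/mol, and the lower value belongs to the methoxymethyl member.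

The difference, the isopropyl member's reaction energy less the methoxymethyl member's, is what a formal exchange would cost or give: the isopropyl member's reaction forwards together with the methoxymethyl member's backwards.

Between B3LYP-D3(BJ)/def2-SVP and B3LYP-D3(BJ)/def2-TZVP the shifts in reaction energy are +4.9 kcal/mol for the methoxymethyl member, +5.2 kcal/mol for the isopropyl member; the difference between the two changes by 0.3 kcal/mol, from +0.8 kcal/mol to +1.1 kcal/mol.

For 566 counted pairs from 491 reactions of the class, the median shift of a reaction energy is 5.3 kcal/mol in size, the median change of a difference 0.6 kcal/mol; eight in ten differences change by 1.2 kcal/mol or less; a lower member can be named at B3LYP-D3(BJ)/def2-SVP in 448 pairs: at B3LYP-D3(BJ)/def2-TZVP the same member is lower in 390, the other in 3, and the call is too close in 55; this pair is one of the pairs counted for the class.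

Looking ahead to the next pair of this class, take the difference as it stands at B3LYP-D3(BJ)/def2-SVP and use that value at B3LYP-D3(BJ)/def2-TZVP: eight pairs out of ten stay within 1.2 kcal/mol; the lower member stays the lower in 390 of 448 pairs that can be ranked; one reaction energy alone shifts by 5.3 kcal/mol in the median, at least double the 0.6 kcal/mol of a difference; the 1.2 kcal/mol reflects how the differences scatter, not how accurate either level is.

This pair: a change of 0.3 kcal/mol in the difference, within the 1.2 kcal/mol that covers eight pairs in ten; at B3LYP-D3(BJ)/def2-SVP no lower member can be named, while at B3LYP-D3(BJ)/def2-TZVP the methoxymethyl member lies lower.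

How often such an estimate holds was counted on some computed cases of the class; for further cases it may hold less often.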